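Notes to self on a pair of ring closures. Start from the drawings. The hydrogen member is `C[C:9](C)=[C:3](O)[CH:8]=[CH2:1]` and goes to `C[C:9]1(C)[CH2:1][CH:8]=[C:3]1O`; the methyl member is `C[C:8](=[CH2:1])[C:3](O)=[C:9](C)C` and goes to `C[C:8]1=[C:3](O)[C:9](C)(C)[CH2:1]1`. In both, C9 carries two methyl groups, C3 carries the hydroxyl group, and C1 is a methylene end. The chain runs C9, C3, C8, C1. The new bond C9-C1 forms, and the reacting atoms make a ring of four. The drawn double bond C3-C9 drops to a single bond. C3-C8 rises to a double bond. C8-C1 drops to a single bond.

The one change is the group on C8. C8 is an inner atom of the chain, next to the methylene end C1 that takes the new bond, and it is itself part of two bonds that change order.

What would one say from the structures alone? The forecaster mistakenly reasoned that a methyl group on C8 would press against the hydroxyl group on C3 in the extended starting conformer, and that this would push up the energy of the starting point; in an extended conformer these groups in fact point away from each other. It reasoned from the same mistake that the two groups would swing apart in the closing geometry, which in fact brings them onto the same side. The forecaster thought that an inner substituent would squeeze the backbone angles and bring the two ends nearer. It also expected the extra substitution of the new ring double bond to be felt already at the transition state. The forecaster pictured nothing in the methyl member that would work against closure.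

A convention before any energy: unless something else is named, an energy here is an electronic energy at ωB97M-V/def2-TZVP on geometries from B3LYP-D3(BJ)/def2-SVP in the gas phase, and a barrier is counted from the minimum at the reactant end of the path. For the two climbs, the calculation gives that the barrier in electronic energy above the minimum at the reactant end of the path at ωB97M-V/def2-TZVP//B3LYP-D3(BJ)/def2-SVP in the gas phase of the methyl member and that of the hydrogen member lie 0.5 kcal/mol apart, which counts as about the same. On which barrier is which: the blind forecast that the methyl member would have the lower barrier does not hold: the barrier in electronic energy above the minimum at the reactant end of the path at ωB97M-V/def2-TZVP//B3LYP-D3(BJ)/def2-SVP in the gas phase for the hydrogen member, 43.5 kcal/mol, and that for the methyl member, 43.0 kcal/mol, are about the same.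

Now the transition states. For what follows, bond orders are Wiberg bond orders in the IAO basis, at B3LYP-D3(BJ)/def2-SVP. The bond to ask about is the forming one, and the calculation finds that the share of its change in bond order that C9-C1 has made at the transition state of the hydrogen member, 53%, and that at the transition state of the methyl member, 54%, are about the same. As for the place on the path, the transition state is central in both members. Where the step ends comes next: the reaction energy in electronic energy between the minima at the two ends of the path at ωB97M-V/def2-TZVP//B3LYP-D3(BJ)/def2-SVP in the gas phase for the hydrogen member, 2.1 kcal/mol, and that for the methyl member, 1.4 kcal/mol, are about the same.

At the level of the geometries themselves the calculation gives a barrier of 42.2 kcal/mol in electronic energy above the minimum at the reactant end of the path at B3LYP-D3(BJ)/def2-SVP in the gas phase for the hydrogen member. Beside it stands a barrier of 41.0 kcal/mol in electronic energy above the minimum at the reactant end of the path at B3LYP-D3(BJ)/def2-SVP in the gas phase for the methyl member.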